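What barrier does this step have at two levels of theory, where does it stand among its like, and what is to be allowed for on a next step of the same kind? The answer starts from the groups on the reacting carbons in `C[C@@H:5]([OH:9])[CH2:8][O:2]N>>C[C@H:5]([O:2]N)[CH2:8][OH:9]`: a methyl group and a hydroxyl group sit on one carbon, and the neighbouring carbon bears an oxygen that carries an amino group. The class of this step gathers steps that start from one molecule, drawn from two public data sets and recomputed alike, in each of which, as here, two carbon-oxygen bonds form and two carbon-oxygen bonds break. Membership goes by the changing bonds and by which of them share an atom, not by what else the molecule bears; the largest member has 9 non-hydrogen atoms. The reactant `C[C@@H:5]([OH:9])[CH2:8][O:2]N` is an open chain of three carbons. C5, its middle carbon, is a stereocentre bearing the methyl group, one hydrogen and the hydroxyl oxygen O9. C8, the methylene end of the chain, is bonded to C5 and to O2, and O2 stands between C8 and the nitrogen of the amino group. In this step C5-O9 breaks and C8-O2 breaks, while C5-O2 forms and C8-O9 forms. At the saddle point the reacting atoms C5, O9, C8 and O2 form a ring of four atoms. In the product `C[C@@H:5]([CH2:8][OH:9])[O:2]N`, C5 now bears O2 with its amino group, and C8 bears the hydroxyl oxygen O9. Gas phase, electronic energies, barriers from the minimum at the reactant end of the path; the geometries come from B3LYP-D3(BJ)/def2-SVP. At B3LYP/def2-SVP this step's barrier is 83.3 kcal/mol, at B3LYP-D3(BJ)/def2-SVP 83.0 kcal/mol: a move by -0.3 kcal/mol. Its class, 127 steps computed alike, has a median of -0.3 kcal/mol for that change, with eight of ten from -0.6 kcal/mol to 0.0 kcal/mol: this step lies inside that span. In the median the class hardly moves, by -0.3 kcal/mol: what matters is the allowance; for a next step computed alike expect the barrier at B3LYP-D3(BJ)/def2-SVP within 0.3 kcal/mol of its barrier at B3LYP/def2-SVP plus the class's median: of the steps counted, eight of ten or more bear that out. If nothing is added, this step's barrier at B3LYP/def2-SVP is 0.3 kcal/mol off the one at B3LYP-D3(BJ)/def2-SVP; the class's median added gives a sum of 83.0 kcal/mol, 0.0 kcal/mol away: within the allowance. This step is one of the 127 steps counted.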